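`C[C:1](C)=[CH2:2].[H]/N=[CH:9]/[CH:6](C)C`

On the alkene, C1 carries two methyl groups and C2 is a bare methylene end. On the imine, C9 carries the nitrogen and one hydrogen, and it is joined to C6, the middle carbon of an isopropyl group with two methyl groups and one hydrogen of its own. The reaction as drawn is `C[C:1](C)=[CH2:2].[H]/N=[CH:9]/[CH:6](C)C>>[H]/N=[CH:9]\[C:1](C)(C)[CH2:2][CH:6](C)C`. C6-C9 breaks, C6-C2 forms, C9-C1 forms, and C1-C2 drops to a single bond. The isopropyl group ends up on C2, and C9 ends up on C1, which then carries two methyl groups, C2 and C9. The transition state has the reacting atoms in a ring of four atoms.

A chemist at the drawing board has a few things to go on. The forecaster reasoned that a carbon-carbon single bond must break here with very little help from the alkene, and that the four-centre arrangement would suit orbital overlap poorly. It concluded that this would rank among the hardest concerted steps in carbon chemistry. The forecaster reasoned that C2 would be the natural site for an electrophile and that C1 could carry positive charge. It thought that C9 would take up the electrons of the C6-C9 bond as it stretched, leaving C6 as a cation-like fragment. It expected C6 to reach toward C2 at the outset, and C9 should swing in to C1 only afterwards. It concluded that the path would run in two stages. The forecaster argued that swapping a pi bond for a sigma bond would release some energy and that the new quaternary centre would eat much of it; it concluded that the transition state would be central.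

Now to the calculation: the level is B3LYP-D3(BJ)/def2-SVP in the gas phase and the energies are given in electronic energy, unless something else is named; a barrier is counted from the complex of the two partners. Throughout, by bond order is meant the Wiberg bond order in the IAO basis.

On the climb the atoms to watch are C9 and C1, and at 26% of the stretch of the path in which the bonds change the electronic energy at B3LYP-D3(BJ)/def2-SVP in the gas phase is 74.1 kcal/mol above the complex of the two partners, with C6-C2 at 2.48 Å (bond order 0.05), C9-C1 at 1.87 Å (0.41), C6-C9 at 1.72 Å (0.86).

Where does the transition state lie? The transition state comes at 44% of the stretch of the path in which the bonds change. The blind forecast that the transition state would be central holds: the three forming and breaking bonds have made 48% of their change in bond order at the transition state, on average: by that measure (under 40% early, over 60% late) it is central; where it lies on the way, in per cent of the stretch, is another measure.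

How high is the climb to that point? The calculation arrives at a barrier of 92.7 kcal/mol in electronic energy above the complex of the two partners at ωB97M-V/def2-TZVP//B3LYP-D3(BJ)/def2-SVP in the gas phase. Beside it stands a barrier of 89.6 kcal/mol in electronic energy above the complex of the two partners at B3LYP-D3(BJ)/def2-SVP in the gas phase. The blind forecast of 57.0 kcal/mol for the barrier in electronic energy above the complex of the two partners at B3LYP-D3(BJ)/def2-SVP in the gas phase lies 32.6 kcal/mol under the calculated value.

Do the bonds change together or one after the other? Along the path C9-C1 changes before C6-C9. For the two new bonds, C9-C1 is half changed at 31% of the stretch of the path in which the bonds change, while C6-C2 is half changed at 56% of that stretch. As to the sequence, the blind forecast that C6-C2 would change before C9-C1 along the path does not hold: along the path C6-C2 lags behind C9-C1. The forecast that the path would run in two stages does not hold: the path runs in one stage.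

Then look at C6-C2 and C6-C9, where at 77% of the stretch of the path in which the bonds change the electronic energy at B3LYP-D3(BJ)/def2-SVP in the gas phase is 61.0 kcal/mol above the complex of the two partners, with C6-C2 at 2.20 Å (bond order 0.75), C9-C1 at 1.52 Å (0.93), C6-C9 at 2.28 Å (0.11). At 77% of that stretch the path is not yet at its end: the energy there lies 74.4 kcal/mol above the minimum at the product end of the path. The step as a whole shows a reaction energy of -13.4 kcal/mol in electronic energy between the minima at the two ends of the path at B3LYP-D3(BJ)/def2-SVP in the gas phase.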